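`Clc1ccc([C:6]#[N+:3][S-:2])cc1.C[C:4]#[CH:9]>>C[c:4]1[s:2][n:3][c:6](-c2ccc(Cl)cc2)[cH:9]1`

`Clc1ccc([C:6]#[N+:3][S-:2])cc1.CO[C:4]#[CH:9]>>CO[c:4]1[s:2][n:3][c:6](-c2ccc(Cl)cc2)[cH:9]1`

One class holds both reactions shown: taken from left to right as drawn, either one is a 1,3-dipolar cycloaddition of a nitrile sulfide to an alkyne.

One change separates the two structures: the group on C4 is methyl in the methyl member and methoxy in the methoxy member. On the left-hand side of each stand two molecules: the nitrile sulfide, with its chlorophenyl group on C6, S2 bearing the formal negative charge and N3 the formal positive one, and a terminal alkyne, C4 triple-bonded to C9, with C9 carrying the hydrogen. On the right-hand side stands one molecule, with a five-membered ring of sulfur, nitrogen and three carbons and no formal charges. For both members, the right-hand side has two bonds that the left-hand side has not: C6-C9 forms and S2-C4 forms, closing the ring through S2, N3, C6, C9 and C4. No bond is gone outright, but the triple bonds are: C6-N3 and C9-C4 stand as ring bonds on the right-hand side. The changed group sits directly on C4, an atom whose bonds change, on both sides: on the alkyne carbon at the left, and on the ring carbon bonded to S2 at the right. In the methoxy member oxygen is the atom attached to C4, with its methyl carbon on that oxygen; in the methyl member that carbon is attached to C4 directly.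

Neither the level nor the medium changes: each number is a reaction energy at B3LYP-D3(BJ)/def2-SVP in the gas phase; neither kind of energy has structures of its own: structures and harmonic frequencies are those of B3LYP-D3(BJ)/def2-SVP; for both members the reaction energy is taken between the separate, relaxed molecules of the two sides, right-hand side less left-hand side; lower means further towards the negative; at 1.0 kcal/mol or less apart, two reaction energies are too close to call; in the free energies the temperature is 298.15 K and each molecule is an ideal gas at 1 atm; where two molecules become one, the free motion of two is traded for vibration in one, and the entropy so lost puts the reaction energy in free energy above the electronic one.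

For the reaction energy in electronic energy the calculation returns -79.8 kcal/mol for the methyl member and -87.2 kcal/mol for the methoxy member; the methoxy member's reaction energy is the lower of the two, by 7.4 kcal/mol.

In free energy, -63.7 kcal/mol is computed as the reaction energy of the methyl member, -69.7 kcal/mol as that of the methoxy member: the methoxy member is lower in reaction energy by 6.0 kcal/mol.

The methoxy member's reaction energy less the methyl member's equals the energy of an exchange on paper, in which the methoxy member's reaction runs forwards and the methyl member's backwards.

On going from electronic energy to free energy the reaction energy of the methyl member shifts by +16.1 kcal/mol, the one of the methoxy member by +17.5 kcal/mol; that takes the difference from -7.4 kcal/mol to -6.0 kcal/mol: a change of 1.4 kcal/mol.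

Within the class (434 counted pairs from 325 reactions), a pair's difference changes by a median of 0.4 kcal/mol, against 17.2 kcal/mol for a reaction energy alone, both as sizes; in eight pairs out of ten the change is 0.9 kcal/mol or less; ranking is possible in electronic energy for 229 pairs: in free energy the ranking comes out the same in 205, opposite in none, too close to call in 24; this pair was itself counted for the class.

On a further pair from this class, take the difference in free energy to be its value in electronic energy: within 0.9 kcal/mol of that value eight times out of ten; the ranking is kept in 205 of 229 ranked pairs; one reaction energy alone shifts by 17.2 kcal/mol in the median, at least double the 0.4 kcal/mol of a difference; the accuracy of the harmonic treatment is not what these counts test.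

The rule, applied to this pair, misses by 1.4 kcal/mol, outside the 0.9 kcal/mol allowed; and the methoxy member keeps the lower reaction energy from electronic energy to free energy.

How often such an estimate holds was counted on some computed cases of the class; for further cases it may hold less often.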